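The bonds to make and unmake in `Clc1ccc([C:7]#[N+:5][S-:1])cc1.C[Se][CH:2]=[CH2:9]>>C[Se][C@@H:2]1[C:7](c2ccc(Cl)cc2)=[N:5][S:1][CH2:9]1` are C7-C2 and S1-C9 as new bonds, while C7-N5 drops to a double bond and C2-C9 drops to a single bond. The step drawn here, read from left to right, is a 1,3-dipolar cycloaddition of a nitrile sulfide to an alkene.

The left-hand molecule is a nitrile sulfide with a para-chlorophenyl ring on C7. Its reacting chain runs C7, N5, S1: C7 is triple-bonded to N5, N5 carries the formal plus charge, and S1 is the terminal atom with the formal minus charge. The benzene ring and its chlorine take no part in the bond changes as drawn.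

The right-hand molecule is methyl vinyl selenide, and its double bond is C2-C9. C2 is the inner alkene carbon: it carries one hydrogen and the selenium, and the selenium carries a methyl group. C9 is the terminal methylene end, with two hydrogens.

As drawn, C7 of the nitrile sulfide joins C2, the selenium-bearing carbon, and S1 joins C9, the unsubstituted end. The nitrogen-sulfur link stays in place, and the selenium stays on C2.

The product is a neutral five-membered ring of C2, C7, N5, S1 and C9, with sulfur and nitrogen bonded to each other. C7 now bears the aryl ring and a double bond to N5, and N5 and S1 carry no formal charge. C2 is a stereocentre, drawn as one configuration, with the methylselanyl group and a hydrogen. C9 is now a ring methylene between S1 and C2.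

On geometries from B3LYP-D3(BJ)/def2-SVP throughout: electronic energies in the gas phase, with barriers from the separated molecules. From B3LYP/def2-SVP to B3LYP-D3(BJ)/def2-SVP this step's barrier goes from 16.0 kcal/mol to 4.3 kcal/mol: by -11.7 kcal/mol. Of its class 453 steps are computed alike: for them that move has a median of -9.6 kcal/mol, and eight of ten lie between -11.5 kcal/mol and -7.5 kcal/mol: this step lies under the lower end of that span. Add the class's median to a barrier at B3LYP/def2-SVP: in eight of ten or more of these steps the sum lay within 2.1 kcal/mol of the barrier at B3LYP-D3(BJ)/def2-SVP; on a next step of the class allow for as much. Tried on this step: 6.4 kcal/mol expected, 4.3 kcal/mol found at B3LYP-D3(BJ)/def2-SVP: off by 2.1 kcal/mol, inside the allowance.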